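The trifluoroacetyl member: `C/[N:5]=[N+:2](\C)[N-:9]C(=O)C(F)(F)F.COC(=O)C[C:4]#[CH:7]>>COC(=O)C[C:4]1=[CH:7][N:5](C)[N:2](C)[N:9]1C(=O)C(F)(F)F`. The acetyl member: `CC(=O)[N-:9]/[N+:2](C)=[N:5]/C.COC(=O)C[C:4]#[CH:7]>>COC(=O)C[C:4]1=[CH:7][N:5](C)[N:2](C)[N:9]1C(C)=O`. Taken from left to right as drawn, the one reaction is a 1,3-dipolar cycloaddition of an azimine to an alkyne and so is the other.

The single change between the two structures is the group on N9: the trifluoroacetyl member carries a trifluoroacetyl group there, the acetyl member an acetyl group. On the left-hand side of each reaction stand two molecules. One is the azimine, an open chain of three nitrogens, N5, N2 and N9, with a methyl group on N5 and another on N2; N5 and N2 share a double bond, N2 bears the formal positive charge and N9 the formal negative charge. The other is the alkyne, identical in the two members: C7 is its terminal carbon with one hydrogen, and C4 carries a methylene group attached to a methyl ester group. On the right-hand side stands one molecule, with a five-membered ring of N5, N2, N9, C4 and C7 and neither formal charge left. Two bonds are new there: N5-C7 forms and N9-C4 forms. N5-N2 drops to a single bond and C7-C4 drops to a double bond. None of the drawn bonds disappears. The changed group stands directly on N9, an atom whose bonds change, on each side: on the left at the end of the chain, on the right on a ring atom bonded to C4. The fluorine atoms of the trifluoroacetyl member stand further off, on the carbon next to the carbonyl carbon.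

For both members the reaction energy is taken between the separate, relaxed molecules of the two sides, right-hand side less left-hand side; the structures of reactants and products were optimised once, in the gas phase, and both media use them; lower means more negative or less positive, and a lower member is named only where the two differ by more than 1.0 kcal/mol; only the medium changes; the reaction energies stay electronic and at B3LYP-D3(BJ)/def2-SVP. The trifluoroacetyl member's reaction energy in the gas phase amounts to -68.2 kcal/mol, the acetyl member's to -71.0 kcal/mol; the difference comes to 2.8 kcal/mol, and the lower value belongs to the acetyl member. For the reaction energy in a conductor-like polarizable continuum model of toluene the calculation returns -62.6 kcal/mol for the trifluoroacetyl member and -66.2 kcal/mol for the acetyl member; the two differ by 3.6 kcal/mol, with the acetyl member the lower. Subtracting the trifluoroacetyl member's reaction energy from the acetyl member's gives the energy of a formal exchange: the acetyl member's reaction forwards, the trifluoroacetyl member's backwards. From the gas phase to the conductor-like model of toluene, +5.6 kcal/mol is the shift of the trifluoroacetyl member's reaction energy and +4.8 kcal/mol that of the acetyl member's; the difference reads -2.8 kcal/mol in the gas phase and -3.6 kcal/mol in the conductor-like model of toluene and so changes by 0.8 kcal/mol. Within the class (570 counted pairs from 377 reactions), signs aside, the median is 3.7 kcal/mol for a reaction energy's shift and 0.8 kcal/mol for a difference's change, and 1.7 kcal/mol bounds the change in eight pairs out of ten; for the 447 pairs that can be ranked in the gas phase, the ranking in the conductor-like model of toluene is the same in 423, reversed in none and too close to call in 24; that count includes this pair. In the case of one more pair from this class, the difference in the conductor-like model of toluene can be put equal to the one in the gas phase, a rule that is off by 1.7 kcal/mol or less eight times out of ten; of the 447 ranked pairs the ranking survives in 423; one reaction energy alone shifts by 3.7 kcal/mol in the median, at least double the 0.8 kcal/mol of a difference; the 1.7 kcal/mol reflects how the differences scatter, not how accurate the continuum model is. This pair's own difference changes by 0.8 kcal/mol between the two settings, within the rule's 1.7 kcal/mol; the acetyl member stays the lower member, in the gas phase and in the conductor-like model of toluene.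

How often such an estimate holds was counted on some computed cases of the class; for further cases it may hold less often.

On the same geometries the more reliable ωB97M-V/def2-TZVP gives gas-phase reaction energies of -64.8 kcal/mol for the trifluoroacetyl member and -68.5 kcal/mol for the acetyl member.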